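Groups at the reacting atoms, straight off the drawing: `CCC(=O)[N-:1][N+:2](C)=[CH2:8].OC[C:5]#[CH:9]>>CCC(=O)[N:1]1[N:2](C)[CH2:8][CH:9]=[C:5]1CO`. The step drawn here, read from left to right, is a 1,3-dipolar cycloaddition of an azomethine imine to an alkyne.

Left partner, `[CH2:8]=[N+:2](C)[N-:1]C(=O)CC`: N1 is the negative end and carries a propanoyl group, an ethyl chain on a carbonyl. Its neighbour N2 has the positive charge and a methyl group, and it is double-bonded to C8, a methylene end with two hydrogens. Right partner, `[CH:9]#[C:5]CO`: the triple bond C9-C5 is terminal. C9 has one hydrogen, and C5 has a hydroxymethyl group.

The pairing to keep straight: C8-C9 forms, joining the methylene end to the hydrogen-bearing alkyne carbon, and N1-C5 forms, joining the acylated nitrogen to the carbon with the hydroxymethyl group. C8-N2 drops to a single bond. C9-C5 goes from triple to double.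

New in `CCC(=O)[N:1]1[C:5](CO)=[CH:9][CH2:8][N:2]1C`: a five-membered ring made of N1, N2, C8, C9 and C5, with no formal charges and a ring double bond between C9 and C5. N1 now bears the propanoyl group and C5, and C8 is a ring methylene bonded to N2 and C9.

Harmonic frequencies, geometries and energies all come from B3LYP-D3(BJ)/def2-SVP; ideal gases, 1 atm each, 298.15 K; both barriers are heights above the separated molecules; throughout this class two molecules meet at the saddle point. Three terms lead from the electronic barrier to the free energy of activation: zero-point energy, thermal enthalpy, and minus the temperature times the entropy, each as a change. This step has an electronic barrier of 3.0 kcal/mol; in free energy it stands at 17.9 kcal/mol: a correction of +14.9 kcal/mol. +14.2 kcal/mol is the entropy term by itself: where two molecules moved and turned freely, one unit does so at the saddle point, and the rest has become vibration. Four in five corrections among 392 counted steps of this class fall between +12.7 kcal/mol and +15.4 kcal/mol; the median is +13.9 kcal/mol; the step told here lies inside that range. The electronic barrier of a further step, raised by 13.9 kcal/mol, estimates the barrier in free energy; the margin, 1.5 kcal/mol, was enough for at least four in five counted steps. Here: 16.9 kcal/mol by the sum, 17.9 kcal/mol by the calculation: 1.0 kcal/mol apart, inside the margin.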